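Let us put both reactions on the board, the first reaction as `C[CH:6]=[CH2:3].O=[CH:11][NH:10]O>>C[C@@H:6]([CH:11]=O)[CH2:3][NH:10]O` and the second reaction as `[CH2:2]=[CH2:12].O=[CH2:4]>>O=[CH:4][CH2:12][CH3:2]`. Taking propene meeting a formamide with a hydroxy group on its nitrogen, and ethylene meeting formaldehyde, which of the two has the higher barrier in electronic energy and in free energy, and does the gap between them stay the same from the one kind of energy to the other?

We begin with the alkene of the first reaction, `C[CH:6]=[CH2:3]`. Propene is a chain of three carbons with one double bond in it. That double bond joins C6 and C3. C6 carries the methyl group and one hydrogen, and C3 is the methylene end. Next to propene we have the formamide, `O=[CH:11][NH:10]O`. C11 is a formyl carbon: it holds the carbonyl oxygen and one hydrogen, and its third neighbour is N10. N10 carries one hydrogen and a hydroxy group. The amide link N10-C11 is what holds the formyl group and the hydroxyamino group in one molecule.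

Now we read across the arrow to `C[C@@H:6]([CH:11]=O)[CH2:3][NH:10]O`, an aldehyde with a methyl branch. C11 is still a formyl carbon with its oxygen, but its neighbour is now C6. N10 still has its hydroxy group and its hydrogen, but its neighbour is now C3. Written out bond by bond, C6-C11 forms, C3-N10 forms, N10-C11 breaks, and the double bond C6-C3 drops to a single bond. Propene has in effect been inserted into the amide link. C6 now carries four different groups: a hydrogen, the methyl group, the formyl group and the methylene that leads on to the nitrogen. The drawing marks it as a stereocentre. The reacting atoms C6, C3, N10 and C11 form a ring of four atoms at the transition state.

Turn to the second reaction. Its alkene is ethylene, `[CH2:2]=[CH2:12]`, with a double bond between C2 and C12 and two hydrogens on each of those carbons. Formaldehyde, `O=[CH2:4]`, has the carbonyl carbon C4, which holds the oxygen and two hydrogens, and we name one of those hydrogens H4. Across the arrow stands propanal, `O=[CH:4][CH2:12][CH3:2]`. C4 keeps its oxygen and its other hydrogen, and its new neighbour is C12. The former H4 is now bonded to C2, which has become a methyl group. Bond by bond, C12-C4 forms, C2-H4 forms, C4-H4 breaks, and the double bond C12-C2 drops to a single bond. Ethylene has in effect been inserted into a bond between carbon and hydrogen. The reacting atoms C2, C12, C4 and H4 form a ring of four atoms at the transition state.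

Side by side, the two drawings share one outline. In each, an alkene gives up its double bond. A carbonyl carbon ends up bonded to one alkene carbon, and the atom it used to hold ends up on the other alkene carbon. The carbonyl oxygen stays on its carbon, and an aldehyde stands at the end of each arrow. The details are another matter. Propene has a methyl group that makes its two alkene carbons different, while the two carbons of ethylene are alike as drawn. The bond that breaks joins carbon to nitrogen in the first reaction and carbon to hydrogen in the second. The atom that travels is a nitrogen with its hydroxy group in the first reaction and a lone hydrogen in the second.

Across the two drawings, in the second reaction a hydrogen is among the atoms whose bonds form or break, in the first reaction none is; both start from two molecules and end as one; the two are paired because their electronic barriers lie within 5.0 kcal/mol, their heavy atoms within three, they share no molecule and are not of one class. All barriers here stand at ωB97M-V/def2-TZVP on geometries from B3LYP-D3(BJ)/def2-SVP in the gas phase; each barrier is counted from the separated molecules. Temperature 298.15 K; zero-point and thermal terms from a frequency calculation at B3LYP-D3(BJ)/def2-SVP. The barrier of the first reaction, kind by kind, in kcal/mol: 48.7 (electronic energy), 50.6 (with zero-point energy), 49.4 (enthalpy), 63.2 (free energy, harmonic, 1 atm), 61.4 (free energy, low modes after Grimme, 1 M). From electronic energy to free energy, the second reaction's barrier in kcal/mol reads 47.4 (electronic energy), 48.4 (zero-point energy added), 46.9 (enthalpy), 58.0 (free energy, harmonic, 1 atm), 56.1 (free energy, low modes after Grimme, 1 M). From 1 atm to 1 M both free-energy barriers fall by 1.9 kcal/mol at 298.15 K (RT ln 24.46): in each reaction two molecules become one saddle point. Apart from the standard state, the last step moves the first reaction's barrier by +0.1 and the second's by 0.0 kcal/mol: the low modes' treatment after Grimme. The first reaction's barrier is the higher in both: by 1.3 kcal/mol in electronic energy and by 5.3 kcal/mol in free energy (low modes after Grimme, 1 M), a gap wider by 4.0 kcal/mol. Step by step, the first reaction's barrier less the second's changes by +0.9 with zero-point energy, by +0.3 on the way to enthalpy, by +2.7 on the way to free energy and by +0.1 kcal/mol in the last step; a plus raises the first reaction's barrier against the second's. The largest of the four parts is that of the step to free energy; in 42 of every 100 pairs of this kind (a hydrogen at the changing bonds in one reaction alone; both from two molecules to one) chosen as this one is, computed alike, in which one step leads at all, the same step leads. From enthalpy to free energy (harmonic, 1 atm) the first reaction's barrier shifts by +13.8 and the second reaction's by +11.1 kcal/mol; 2.7 kcal/mol lies between the two steps, and the higher one is the first reaction's. The first reaction's step from enthalpy to free energy (harmonic, 1 atm), +13.8 kcal/mol, by its parts: +10.6 from translation, +5.4 from rotation, -2.2 kcal/mol from vibrations. The second reaction's step from enthalpy to free energy (harmonic, 1 atm), +11.1 kcal/mol, by its parts: +10.1 from translation, +2.4 from rotation, -1.4 kcal/mol from vibrations. The gap between the two steps comes from the motion of whole molecules (translation and rotation), 3.5 kcal/mol; 0.8 kcal/mol of it is taken back by the vibrations; in 82 of 100 pairs of this kind in which this step leads the larger of the two differences comes from the motion of whole molecules. In this pair, as in 67 of 100 of its kind, the lower zero-point step is that of the reaction with a hydrogen among the atoms whose bonds form or break; here every pair of the kind is counted, whichever step leads, and only the two zero-point steps are compared.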